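Read from the structures of `Cl[C:4]#[N+:1][N-:7]c1ccccc1.NC(=O)[CH:3]=[CH2:9]>>NC(=O)[C@H:3]1[C:4](Cl)=[N:1][N:7](c2ccccc2)[CH2:9]1`, C4 carries a chlorine atom and is triply bonded to N1, which bears a formal positive charge. N1 is joined to N7, which bears a formal negative charge and carries a phenyl ring. In the other partner, acrylamide, C3 carries one hydrogen and a carboxamide group, and it is doubly bonded to C9, a methylene end with two hydrogens. As drawn, from left to right, this step is a 1,3-dipolar cycloaddition of a nitrile imine to an alkene.

The left side holds two separate molecules, and the right side holds one neutral molecule in which every atom of both partners reappears; no by-product is drawn. Two bonds form. C4-C3 joins the chlorine-bearing carbon to the carbon that carries the carboxamide group, and N7-C9 joins the phenyl-bearing nitrogen to the methylene end. C3-C9 drops to a single bond. The triple bond at C4 is a double bond on the product side, and the formal charges on N1 and N7 are gone. The new ring has five members, running C3, C4, N1, N7, C9 and back to C3. In the product, C3 has four different substituents: its hydrogen, the carboxamide group, C4 and C9. The drawing gives this stereocentre one configuration.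

One set of geometries, optimised at B3LYP-D3(BJ)/def2-SVP, serves both levels; all energies are electronic energies in the gas phase; a reaction energy is the difference between the separate, relaxed molecules of the two sides. For this step the calculation gives a reaction energy of -63.5 kcal/mol at B3LYP/def2-SVP and of -71.7 kcal/mol at B3LYP-D3(BJ)/def2-SVP: the reaction energy shifts by -8.2 kcal/mol. Over 323 counted steps of this class, the median shift is -7.1 kcal/mol, with eight of ten between -9.2 kcal/mol and -5.6 kcal/mol; this step is among those counted and lies inside that span. For a further step of this class, the estimate of the reaction energy at B3LYP-D3(BJ)/def2-SVP is the value at B3LYP/def2-SVP less 7.1 kcal/mol, allowing 2.1 kcal/mol, that span's farthest reach from its median; it is the shift's spread that the margin measures: how near either level comes to the true value is another matter. On this step: -63.5 kcal/mol less 7.1 kcal/mol gives -70.6 kcal/mol; the value computed at B3LYP-D3(BJ)/def2-SVP is -71.7 kcal/mol, 1.1 kcal/mol away, inside the margin.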